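`C[C:9](=O)[N:6](C)/[CH:3]=[N:4]/c1ccncc1`

Bonds to make and break: C9-N4 is the new one and C9-N6 the one that goes, in `C[C:9](=O)[N:6](C)/[CH:3]=[N:4]/c1ccncc1>>C[C:9](=O)[N:4](c1ccncc1)/[CH:3]=[N:6]/C`. The step drawn here, read from left to right, is a 1,3-shift of an acyl group between the two nitrogens of an amidine. The reactant is a neutral molecule built on the three-atom chain N6, C3, N4. N6 has three carbon neighbours: a methyl group, C3 and C9. C9 is the carbon of the acetyl group, bonded to its own methyl group and its carbonyl oxygen as well as to N6. C3 bears one hydrogen and is double-bonded to N4. N4 has two neighbours, C3 and a six-membered pyridine ring, attached through the ring carbon opposite the ring nitrogen. Neither nitrogen of the chain bears a hydrogen. In the product, N4 bears the acetyl group through the new bond to C9, along with the pyridine ring and C3. C3-N4 drops to a single bond and N6-C3 rises to a double bond, which leaves N6 with two neighbours, its methyl group and C3. Gas phase, electronic energies, barriers from the reactant at its lowest located minimum; the geometries come from B3LYP-D3(BJ)/def2-SVP. At B3LYP-D3(BJ)/def2-SVP this step's barrier is 38.7 kcal/mol, at B3LYP-D3(BJ)/def2-TZVP 38.2 kcal/mol: a move by -0.5 kcal/mol. For that change the class's median is +0.2 kcal/mol over 76 steps computed alike; eight of ten lie between -0.5 kcal/mol and +1.0 kcal/mol; this step lies at the lower edge of that span. In the median the class hardly moves, by +0.2 kcal/mol: what matters is the allowance; for a next step of this class computed alike, add the class's median to its barrier at B3LYP-D3(BJ)/def2-SVP and allow 0.8 kcal/mol either way for the barrier at B3LYP-D3(BJ)/def2-TZVP: of the steps counted, eight of ten or more bear that out. If nothing is added, this step's barrier at B3LYP-D3(BJ)/def2-SVP is 0.5 kcal/mol off the one at B3LYP-D3(BJ)/def2-TZVP; the class's median added gives a sum of 38.9 kcal/mol, 0.7 kcal/mol away: within the allowance; here the barrier at B3LYP-D3(BJ)/def2-SVP taken as it is lies nearer than the sum. This step does not belong to the 76 steps counted.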